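How can one ring open to two different alkenes, and how high is the barrier on each path?

Let us start from the drawing, with the reaction written out for the E-alkene: `CO[C@H:4]1[C:2](=O)[CH:5]=[C:9]1c1ccccc1Cl>>CO/[CH:4]=[C:9](/c1ccccc1Cl)[CH:5]=[C:2]=O`. The starting structure is `CO[C@H:4]1[C:2](=O)[CH:5]=[C:9]1c1ccccc1Cl`, a four-membered carbon ring made up of C2, C4, C9 and C5. Go around it atom by atom. C2 carries the carbonyl oxygen, C4 carries the methoxy group and one hydrogen, C5 carries one hydrogen, and C9 carries the chlorophenyl ring. C5 and C9 share the double bond of the ring.

Both paths start from this one molecule, and both break the same bond, C2-C4. With that bond broken the ring is open. In the same step C2-C5 rises to a double bond, C9-C4 rises to a double bond, and C5-C9 drops to a single bond. C2 keeps its oxygen and ends up as the central carbon of a ketene.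

The list of drawn bonds is therefore identical on the two paths, and the fork lies in the arrangement around the new double bond. The E-alkene path ends at `CO/[CH:4]=[C:9](\[CH:5]=[C:2]=O)c1ccccc1Cl`, where the methoxy group on C4 and the chlorophenyl ring on C9 stand on opposite sides of C9-C4. The Z-alkene path ends at `CO/C=C(/C=C=O)c1ccccc1Cl`, where those two groups stand on the same side. The atoms are the same, the broken bond is the same, and only the name of the alkene differs.

That leaves three questions open. How high is the barrier on each path? How do the two products compare in energy with the starting ring? And what do the two transition states look like, side by side?

Now for the energies: what follows is electronic energy at ωB97M-V/def2-TZVP on geometries from B3LYP-D3(BJ)/def2-SVP in the gas phase, with each barrier counted from the reactant at its lowest located minimum, wherever nothing else is named. Put the two saddle points next to each other: going from the E-alkene path to the Z-alkene path lowers the barrier in electronic energy above the reactant at its lowest located minimum at ωB97M-V/def2-TZVP//B3LYP-D3(BJ)/def2-SVP in the gas phase by 12.4 kcal/mol, from 37.9 kcal/mol to 25.5 kcal/mol. On these barriers, the Z-alkene path is favoured over the E-alkene path, of the paths computed.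

Next, the ends of the two paths. The reaction energy in electronic energy between the reactant and the product, each at its lowest located minimum at ωB97M-V/def2-TZVP//B3LYP-D3(BJ)/def2-SVP in the gas phase on the E-alkene path, -1.1 kcal/mol, is lower than that on the Z-alkene path, 0.8 kcal/mol.

Then we turn to the saddle points themselves, and here a word on terms is needed: by bond order is meant the Wiberg bond order in the IAO basis, by charge the IAO charge, at B3LYP-D3(BJ)/def2-SVP. Where along each path does the saddle point stand? The transition state is central in both paths. And what of the two carbons of the breaking bond? For C2 and C4, the two paths are about the same in the charge on C2 and the charge on C4, all at the transition state.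

One last look at the barriers, this time with the method that produced the geometries: the barrier in electronic energy above the reactant at its lowest located minimum at B3LYP-D3(BJ)/def2-SVP in the gas phase on the Z-alkene path, 22.9 kcal/mol, is lower than that on the E-alkene path, 34.1 kcal/mol.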